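How high is the barrier of this step, and how can one saddle point carry several barrier numbers?

Take the bonds that have to be made and broken in `CC(C)C[C:4]#[N+:8][CH-:9]/[CH:7]=[N:3]/C>>CC(C)C[c:4]1[n:3](C)[cH:7][cH:9][n:8]1`: C4-N3 forms, and no bond breaks outright. Walk along the open chain from C4 through N8, C9 and C7 to N3; the new bond joins its two ends. The drawn ring has five atoms. Some bonds of the chain also change their drawn order. C4-N8 is triple on the left and double in the ring as drawn. C7-N3 drops to a single bond, and C9-C7 rises to a double bond. On the left, N8 bears a formal plus charge and C9 a formal minus charge; on the right, the drawing carries no formal charges. C4 keeps its branched alkyl chain throughout, and N3 keeps its methyl group.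

The step drawn here, read from left to right, is a ring closure of a C-imidoyl nitrile ylide to an imidazole.

Three questions are open. How high is the saddle point? From which point is that height counted? How far does the number move with the level of theory?

A barrier is a difference between two energies, and both ends of that difference need naming.

The setting, unless another is named: electronic energy, ωB97M-V/def2-TZVP//B3LYP-D3(BJ)/def2-SVP, the gas phase, with a barrier measured from the reactant at its lowest located minimum.

For this ring closure, the calculation finds a 1.8 kcal/mol barrier at ωB97M-V/def2-TZVP//B3LYP-D3(BJ)/def2-SVP in the gas phase, in electronic energy, above the reactant at its lowest located minimum.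

Now the starting point. The left side is one molecule, and the count begins at a minimum of that molecule. The minimum at the reactant end of the path is a starting point of its own, and from it the calculation has a 1.9 kcal/mol barrier at ωB97M-V/def2-TZVP//B3LYP-D3(BJ)/def2-SVP in the gas phase, in electronic energy, above the minimum at the reactant end of the path.

Next, keep the geometries and change the method used for the energy.

With the saddle point and the minima on both sides kept as optimised at B3LYP-D3(BJ)/def2-SVP, the barrier in electronic energy above the reactant at its lowest located minimum in the gas phase comes to 3.8 kcal/mol at B3LYP-D3(BJ)/def2-SVP, 3.2 kcal/mol at M06-2X/6-311+G(d,p), 3.7 kcal/mol at M06-2X/def2-TZVP, 3.5 kcal/mol at PBE0-D3(BJ)/def2-SVP and 1.8 kcal/mol at ωB97M-V/def2-TZVP.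

Each of these can be set against the level of the geometry, one at a time.

Going from B3LYP-D3(BJ)/def2-SVP to M06-2X/6-311+G(d,p)//B3LYP-D3(BJ)/def2-SVP, in electronic energy in the gas phase, moves the barrier, counted from the reactant at its lowest located minimum, by 0.6 kcal/mol: the two values count as about the same.

Likewise, going from B3LYP-D3(BJ)/def2-SVP to M06-2X/def2-TZVP//B3LYP-D3(BJ)/def2-SVP, in electronic energy in the gas phase, moves the barrier, counted from the reactant at its lowest located minimum, by 0.1 kcal/mol: the two values count as about the same.

And going from B3LYP-D3(BJ)/def2-SVP to PBE0-D3(BJ)/def2-SVP//B3LYP-D3(BJ)/def2-SVP, in electronic energy in the gas phase, moves the barrier, counted from the reactant at its lowest located minimum, by 0.3 kcal/mol: the two values count as about the same.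

Where does the step lead? It ends at the ring `CC(C)Cc1nccn1C`.

The step has a reaction energy of -65.5 kcal/mol at ωB97M-V/def2-TZVP//B3LYP-D3(BJ)/def2-SVP in the gas phase, in electronic energy, between the minima at the two ends of the path.

It also has a reaction energy of -56.9 kcal/mol at B3LYP-D3(BJ)/def2-SVP in the gas phase, in electronic energy, between the minima at the two ends of the path.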